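The two reactants are `[CH2:8]=[CH2:1]`, an alkene whose carbons C1 and C8 carry only hydrogens, and `N[CH2:7][NH2:9]`, in which the carbon C7 sits between two amino groups. C7 bears the hydrogen H7. The neighbouring nitrogen N9 bears the hydrogen H9. The products are `[H]/[N:9]=[CH:7]\N` and `[CH3:8][CH3:1]`, so both hydrogens leave one molecule and end on the other. C7-H7 breaks and N9-H9 breaks. H7-C1 forms and H9-C8 forms. C7-N9 rises to a double bond, and C1-C8 drops to a single bond. The reacting atoms C1, C8, H9, N9, C7 and H7 close a ring of six atoms at the transition state.

From the structures one would expect a double hydrogen transfer without an intermediate. The forecaster reasoned that loss of only one hydrogen would leave a radical or an ion pair with nothing to stabilise it, so the path should run in one stage; that premise is mistaken for loss of H7, since the nitrogen lone pairs would stabilise a radical or a cation at C7. The forecaster thought of H9 as a proton-like hydrogen on an electronegative nitrogen. It thought of H7 as a hydride-like hydrogen on a carbon flanked by two nitrogen lone pairs. The forecaster argued that the alkene would accept the proton from N9 and only then the hydride from C7, so that H9-C8 should change before C7-H7. The forecaster judged that two bonds would have to stretch at once in a rigid ring, and that the transition state should therefore be central. For the barrier it expected a value typical of such transfers to an alkene without activating groups.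

Two conventions come before the numbers. For the energies, the level is B3LYP-D3(BJ)/def2-SVP in the gas phase and the energies are given in electronic energy, unless something else is named; a barrier is counted from the complex of the two partners. For the bonds, by bond order is meant the Wiberg bond order in the IAO basis.

Where do the two hydrogens stand in the middle of the stretch, each between its old partner and its new one? The calculation gives this answer: at 50% of the stretch of the path in which the bonds change the electronic energy at B3LYP-D3(BJ)/def2-SVP in the gas phase is 36.8 kcal/mol above the complex of the two partners, with H7-C1 at 1.29 Å (bond order 0.57), H9-C8 at 1.47 Å (0.38), C7-H7 at 1.45 Å (0.37), N9-H9 at 1.22 Å (0.54). The saddle point is close by: the transition state lies at 48% of the stretch of the path in which the bonds change. On its position, the blind forecast that the transition state would be central holds: judged by how far the bond changes have come, the transition state is central.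

The two transfers can be set side by side at the saddle point, where H7-C1 is further along than H9-C8 at the transition state and at the transition state, C7-H7 is further along than N9-H9. On the sequence along the path, the blind forecast that H9-C8 would change before C7-H7 along the path has the numbers leaning against it: the bond orders put C7-H7 ahead, though the lead is not wide enough on every measure for a firm call.

What remains to look at is the product end, where the contacts of H7 and H9 to their old atoms are the thing to read. According to the calculation, at 99% of the stretch of the path in which the bonds change the electronic energy at B3LYP-D3(BJ)/def2-SVP in the gas phase is -0.3 kcal/mol above the complex of the two partners, with H7-C1 at 1.10 Å (bond order 0.93), H9-C8 at 1.10 Å (0.89), C7-H7 at 1.92 Å (0.04), N9-H9 at 1.80 Å (0.07). On the shape of the path, the blind forecast that the path would run in one stage holds: the path has a single stage.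

How high is the top of the climb? The calculation gives a barrier of 37.1 kcal/mol in electronic energy above the complex of the two partners at B3LYP-D3(BJ)/def2-SVP in the gas phase. Single-point energies on the same geometries give a barrier of 45.5 kcal/mol in electronic energy above the complex of the two partners at ωB97M-V/def2-TZVP//B3LYP-D3(BJ)/def2-SVP in the gas phase. On the height, the blind forecast of 30.0 kcal/mol for the barrier in electronic energy above the complex of the two partners at B3LYP-D3(BJ)/def2-SVP in the gas phase came out 7.1 kcal/mol too low.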